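Start with what is drawn. The aldehyde `C[CH:7]=[O:4]` carries a methyl group and one hydrogen on its carbonyl carbon C7, and O4 is the carbonyl oxygen. The amine `C[NH:5][CH3:9]` has two methyl groups on N5, one of them being C9 with the hydrogen H9, and N5 also bears the hydrogen H5. The products are the imine `C[N:5]=[CH2:9]` and the alcohol `C[CH2:7][OH:4]`. The amine hands over two hydrogens, and the aldehyde takes both.

Reading bond by bond: H9-C9 breaks and C7-H9 forms, which moves a hydrogen from carbon to carbon. H5-N5 breaks and O4-H5 forms, which moves the other hydrogen from nitrogen to oxygen. C9-N5 rises to a double bond, and C7-O4 drops to a single bond. At the saddle point the reacting atoms C7, O4, H5, N5, C9 and H9 form a ring of six atoms.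

Two questions are open for a chemist who meets such a step in a paper. How high is the barrier? And how does the number depend on the level named beside it? All structures, the saddle point and the minima on both sides, were optimised at B3LYP-D3(BJ)/def2-SVP; every other level is a single point on those structures.

The convention comes before any energy: barriers are counted from the separated molecules; unless something else is named they are given in electronic energy, in the gas phase, at B3LYP-D3(BJ)/def2-SVP.

For the climb to the saddle point, the geometry's own level yields a barrier in electronic energy above the separated molecules at B3LYP-D3(BJ)/def2-SVP in the gas phase that comes to 27.8 kcal/mol. The next level in line has a barrier in electronic energy above the separated molecules at B3LYP/def2-SVP//B3LYP-D3(BJ)/def2-SVP in the gas phase that comes to 32.3 kcal/mol. With the third level the calculation finds a barrier in electronic energy above the separated molecules at ωB97M-V/def2-TZVP//B3LYP-D3(BJ)/def2-SVP in the gas phase that comes to 36.9 kcal/mol.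

What does the exchange cost from one side to the other? The geometry's own level returns a reaction energy in electronic energy between the separate, relaxed molecules of the two sides at B3LYP-D3(BJ)/def2-SVP in the gas phase that comes to 9.8 kcal/mol. Next comes a reaction energy in electronic energy between the separate, relaxed molecules of the two sides at B3LYP/def2-SVP//B3LYP-D3(BJ)/def2-SVP in the gas phase that comes to 9.7 kcal/mol. The third level has a reaction energy in electronic energy between the separate, relaxed molecules of the two sides at ωB97M-V/def2-TZVP//B3LYP-D3(BJ)/def2-SVP in the gas phase that comes to 8.2 kcal/mol.

Now the shifts of the barrier against the geometry's own level, in the same order. Going from B3LYP-D3(BJ)/def2-SVP to B3LYP/def2-SVP//B3LYP-D3(BJ)/def2-SVP, in electronic energy in the gas phase, raises the barrier, counted from the separated molecules, by 4.5 kcal/mol. Going from B3LYP-D3(BJ)/def2-SVP to ωB97M-V/def2-TZVP//B3LYP-D3(BJ)/def2-SVP, in electronic energy in the gas phase, raises the barrier, counted from the separated molecules, by 9.1 kcal/mol.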